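What happens when `O=C[C:2]1=[CH:5][CH2:7][C:6](=O)[O:3][CH2:8]1` loses carbon dioxide: how high is the barrier, how long are C7-C6 and C8-O3 at the transition state, and where on the path does that transition state sit?

The forecaster pictured the ring splitting into a conjugated diene and carbon dioxide in one concerted event. The ring of `O=C[C:2]1=[CH:5][CH2:7][C:6](=O)[O:3][CH2:8]1` has six atoms. Going round it one meets C2, C5, C7, C6, O3 and C8. C2 and C5 share the ring double bond, C2 carries the aldehyde group, and C6 carries the carbonyl oxygen outside the ring. C7 is a methylene carbon between C5 and C6, while C8 is a methylene carbon between C2 and O3. The single bonds C7-C6 and C8-O3 break. This releases C6 and its two oxygens as `O=[C:6]=[O:3]` and leaves C7, C5, C2 and C8 as the carbon chain of `[CH2:7]=[CH:5][C:2](=[CH2:8])C=O`, with the aldehyde group still on C2. C7-C5, C2-C8 and O3-C6 each rise to a double bond, and C5-C2 drops to a single bond.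

The forecaster reasoned that carbon dioxide was an extremely poor partner for a diene. It concluded that the ring would have to stretch before the gain from the new pi bonds and the linear carbon dioxide could be felt. The forecaster judged the barrier from that demand. The forecaster expected the aldehyde on C2 to ease the barrier slightly through conjugation with the forming diene.

To the forecaster the two breaking bonds were not equivalent. It reasoned that the lone pairs of the carbonyl oxygen on C6 and the aldehyde would assist the cleavage of the allylic C8-O3 bond, which is probably mistaken, as they are better placed to assist the cleavage of C7-C6. On the forecaster's premise, C8-O3 should be the longer of the two at the transition state. C7-C6 should stay somewhat shorter as a carbon-carbon bond to the ring carbonyl. The forecaster expected both bonds to be stretched by comparable amounts beyond their reactant values, and it concluded that the transition state would sit in the middle of the path, neither early nor late.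

The step drawn here, read from left to right, is a retro-hetero-Diels-Alder loss of carbon dioxide from a 3,6-dihydro-2-pyranone to a diene.

For the energies that now enter, what follows is electronic energy at ωB97M-V/def2-TZVP on geometries from B3LYP-D3(BJ)/def2-SVP in the gas phase wherever nothing else is named, with each barrier counted from the minimum at the reactant end of the path. The transition state has a single imaginary frequency of 625i cm-1. How high does it stand? With the saddle point and the minima on both sides kept as optimised at B3LYP-D3(BJ)/def2-SVP, the barrier in electronic energy above the minimum at the reactant end of the path in the gas phase comes to 38.1 kcal/mol at B3LYP-D3(BJ)/def2-SVP, 37.0 kcal/mol at B3LYP-D3(BJ)/6-31G(d), 44.0 kcal/mol at M06-2X/def2-TZVP, 43.5 kcal/mol at PBE0-D3(BJ)/def2-SVP and 43.2 kcal/mol at ωB97M-V/def2-TZVP. The blind forecast of 40.0 kcal/mol for the barrier in electronic energy above the minimum at the reactant end of the path at ωB97M-V/def2-TZVP//B3LYP-D3(BJ)/def2-SVP in the gas phase was 3.2 kcal/mol too low. The overall step comes with a reaction energy of -1.9 kcal/mol in electronic energy between the minima at the two ends of the path at ωB97M-V/def2-TZVP//B3LYP-D3(BJ)/def2-SVP in the gas phase.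

Now the lengths, beginning with the carbon-carbon bond. The path opens with a C7-C6 distance of 1.53 Å at the reactant end of the path, and the saddle region has a C7-C6 distance of 1.85 Å at the transition state. The forecast of 2.12 Å for C7-C6 was 0.27 Å too long. The carbon-oxygen bond is the other one to read. It starts from a C8-O3 distance of 1.43 Å at the reactant end of the path and stands at a C8-O3 distance of 2.08 Å at the transition state. The forecast of 2.22 Å for C8-O3 was 0.14 Å too long, which counts as a hit. The two bonds are stretched less evenly than the forecaster expected, with C8-O3 further beyond its reactant length than C7-C6.

The bonding at the transition state comes next, and by bond order is meant the Wiberg bond order in the IAO basis, by charge the IAO charge, at B3LYP-D3(BJ)/def2-SVP. The ring oxygen O3 carries -0.33 e on O3 at the reactant end of the path and then -0.40 e on O3 at the transition state. Its neighbour C6 carries 0.52 e on C6 at the reactant end of the path and then 0.55 e on C6 at the transition state. At the other breaking bond, C8 carries -0.05 e on C8 at the reactant end of the path and then -0.08 e on C8 at the transition state.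

The two breaking bonds stand at a C7-C6 bond order of 0.53 and a C8-O3 bond order of 0.33. Among the bonds that end as double bonds, the calculation has a C7-C5 bond order of 1.38, a C2-C8 bond order of 1.42 and an O3-C6 bond order of 1.52. The remaining bond on the list shows a C5-C2 bond order of 1.33.

What remains is the position on the path. C7-C6 has covered 44% of the way to its product bond order, and C8-O3 has covered 65% of the way to its product bond order. In the motion across the saddle point, of the stretching of the two breaking bonds in the imaginary mode, C7-C6 makes up 67%. The calculation assigns a synchronicity of 0.81 at the transition state. The two breaking bonds have made 55% of their change in bond order on average at the transition state. The blind forecast that the transition state would be central holds: the transition state is central.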